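`FC(F)(F)/[CH:9]=[CH:6]/[CH:3]=[CH2:2].C=CC(=O)[CH:5]=[CH2:1]`

Two new bonds have to be made, C2-C5 and C9-C1, and no bond of the starting molecules is broken outright. The diene `FC(F)(F)/[CH:9]=[CH:6]/[CH:3]=[CH2:2]` offers its methylene end C2 and, at the other end of the conjugated chain, C9, the carbon that bears the trifluoromethyl group. The dienophile `C=CC(=O)[CH:5]=[CH2:1]` offers one of its two vinyl groups: C5 is joined to the carbonyl carbon and C1 is the methylene end. As C2-C5 forms and C9-C1 forms, C2-C3 drops to a single bond, C6-C9 drops to a single bond and C5-C1 drops to a single bond, while C3-C6 rises to a double bond. The product `C=CC(=O)[C@@H:5]1[CH2:2][CH:3]=[CH:6][C@@H:9](C(F)(F)F)[CH2:1]1` is a cyclohexene with the acyl group on C5 and the trifluoromethyl group on C9. At the saddle point the reacting atoms form a ring of six atoms, the diene is s-cis and the approach is exo.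

How high does this saddle point stand above the two reactants, and what does the number become when other levels are applied? The convention comes before any value: unless something else is named, an energy here is an electronic energy at B3LYP-D3(BJ)/def2-SVP in the gas phase, and a barrier is counted from the separated molecules. That level is also the one at which the saddle point and the minima on both sides were optimised; every other level is a single point on those structures. For the geometry's own level the calculation finds an 8.6 kcal/mol barrier in electronic energy above the separated molecules at B3LYP-D3(BJ)/def2-SVP in the gas phase. The ring closure comes with a -47.9 kcal/mol reaction energy in electronic energy between the separate, relaxed molecules of the two sides at B3LYP-D3(BJ)/def2-SVP in the gas phase.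

What does the closest relative by name give? The single points yield an 18.6 kcal/mol barrier in electronic energy above the separated molecules at B3LYP/def2-SVP//B3LYP-D3(BJ)/def2-SVP in the gas phase, and going from B3LYP-D3(BJ)/def2-SVP to B3LYP/def2-SVP//B3LYP-D3(BJ)/def2-SVP, in electronic energy in the gas phase, raises the barrier, counted from the separated molecules, by 10.0 kcal/mol. The matching value for the whole step is a -38.9 kcal/mol reaction energy in electronic energy between the separate, relaxed molecules of the two sides at B3LYP/def2-SVP//B3LYP-D3(BJ)/def2-SVP in the gas phase.

Next in the same basis set comes a 12.7 kcal/mol barrier in electronic energy above the separated molecules at ωB97X-D/def2-SVP//B3LYP-D3(BJ)/def2-SVP in the gas phase; going from B3LYP-D3(BJ)/def2-SVP to ωB97X-D/def2-SVP//B3LYP-D3(BJ)/def2-SVP, in electronic energy in the gas phase, raises the barrier, counted from the separated molecules, by 4.1 kcal/mol. Here the product side is reached with a -56.0 kcal/mol reaction energy in electronic energy between the separate, relaxed molecules of the two sides at ωB97X-D/def2-SVP//B3LYP-D3(BJ)/def2-SVP in the gas phase. With the other basis set paired to this functional, the computed result is a 15.1 kcal/mol barrier in electronic energy above the separated molecules at ωB97X-D/6-311+G(d,p)//B3LYP-D3(BJ)/def2-SVP in the gas phase, and going from B3LYP-D3(BJ)/def2-SVP to ωB97X-D/6-311+G(d,p)//B3LYP-D3(BJ)/def2-SVP, in electronic energy in the gas phase, raises the barrier, counted from the separated molecules, by 6.5 kcal/mol. Its companion is a -49.9 kcal/mol reaction energy in electronic energy between the separate, relaxed molecules of the two sides at ωB97X-D/6-311+G(d,p)//B3LYP-D3(BJ)/def2-SVP in the gas phase.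

Two levels remain. One of them leads to a 14.5 kcal/mol barrier in electronic energy above the separated molecules at M06-2X/def2-TZVP//B3LYP-D3(BJ)/def2-SVP in the gas phase, and going from B3LYP-D3(BJ)/def2-SVP to M06-2X/def2-TZVP//B3LYP-D3(BJ)/def2-SVP, in electronic energy in the gas phase, raises the barrier, counted from the separated molecules, by 5.9 kcal/mol. For the step as a whole it returns a -47.1 kcal/mol reaction energy in electronic energy between the separate, relaxed molecules of the two sides at M06-2X/def2-TZVP//B3LYP-D3(BJ)/def2-SVP in the gas phase. The other delivers a -51.2 kcal/mol reaction energy in electronic energy between the separate, relaxed molecules of the two sides at PBE0-D3(BJ)/def2-TZVP//B3LYP-D3(BJ)/def2-SVP in the gas phase. Its saddle point corresponds to a 10.0 kcal/mol barrier in electronic energy above the separated molecules at PBE0-D3(BJ)/def2-TZVP//B3LYP-D3(BJ)/def2-SVP in the gas phase, and going from B3LYP-D3(BJ)/def2-SVP to PBE0-D3(BJ)/def2-TZVP//B3LYP-D3(BJ)/def2-SVP, in electronic energy in the gas phase, raises the barrier, counted from the separated molecules, by 1.4 kcal/mol.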